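`Fc1c(F)c(F)c([C:4]2=[CH:5][C@@H:6]3O[C@H:8]2[CH:7]=[CH:1]3)c(F)c1F`

A pentafluorophenyl group sits on C4, an alkene carbon bonded directly to the bridgehead C8, in the step `Fc1c(F)c(F)c([C:4]2=[CH:5][C@@H:6]3O[C@H:8]2[CH:7]=[CH:1]3)c(F)c1F>>Fc1c(F)c(F)c(-[c:4]2[cH:5][cH:6]o[cH:8]2)c(F)c1F.[CH:1]#[CH:7]`. As drawn, from left to right, this step is a retro-Diels-Alder loss of an alkyne from a 7-oxanorbornadiene to a furan. The reactant `Fc1c(F)c(F)c([C:4]2=[CH:5][C@H:6]3[CH:1]=[CH:7][C@@H:8]2O3)c(F)c1F` is a bicycle in which one oxygen atom bridges a six-membered carbon ring. Its bridgeheads are C6 and C8, and each of them carries one hydrogen and the bridging oxygen. Two alkene bridges link these bridgeheads: C4-C5 runs from C8 to C6 by way of the aryl-bearing carbon, and C7-C1 runs from C8 to C6 on the other side. C5, C7 and C1 each carry one hydrogen. C4 carries no hydrogen; its substituent is the aryl ring with five fluorine atoms. The product side holds two molecules. The larger one, `Fc1c(F)c(F)c(-[c:4]2[cH:5][cH:6]o[cH:8]2)c(F)c1F`, is a furan whose ring consists of the oxygen, C8, C4, C5 and C6, with the pentafluorophenyl group on C4, the ring carbon adjacent to C8. The smaller one, `[CH:1]#[CH:7]`, is ethyne, built from C1 and C7 with one hydrogen on each. The bonds that are gone are C6-C1 and C8-C7. No atom pair that is unbonded in the reactant is bonded on the product side. C7-C1, drawn double in the reactant, is the triple bond of ethyne. In an alternating drawing of the furan, C5-C6 rises to a double bond, C4-C8 rises to a double bond, and C4-C5 drops to a single bond. Only the level of the energy changes: the geometries are those of B3LYP-D3(BJ)/def2-SVP; the energies are electronic, in the gas phase; reaction energies are differences between the separate, relaxed molecules of the two sides. From M06-2X/def2-TZVP to ωB97M-V/def2-TZVP this step's reaction energy goes from 12.6 kcal/mol to 16.6 kcal/mol; the shift is +4.0 kcal/mol. Over 242 counted steps of this class, the shift has its median at +4.5 kcal/mol; +3.7 kcal/mol to +5.5 kcal/mol holds eight of ten; among those counted, this step lies inside that span. For a further step in this class, the estimate of the reaction energy at ωB97M-V/def2-TZVP is the value at M06-2X/def2-TZVP plus 4.5 kcal/mol, with a margin of 1.0 kcal/mol, as far as that span reaches from the median; such a margin covers the move from one level to the other and says nothing of the error left at the second. On this step: 12.6 kcal/mol plus 4.5 kcal/mol gives 17.1 kcal/mol; the calculation at ωB97M-V/def2-TZVP has 16.6 kcal/mol, a gap of 0.5 kcal/mol, inside the margin.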